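The forecaster had the drawn structures, the bonds that change, the level, the medium and the question, and it saw no number from the calculation. The step as drawn: `O=C1CC[N+:3](=[CH2:8])[N-:9]1.COC(=O)CC[C:2]#[CH:6]>>COC(=O)CC[C:2]1=[CH:6][N:9]2C(=O)CC[N:3]2[CH2:8]1`. As drawn, from left to right, this step is a 1,3-dipolar cycloaddition of an azomethine imine to an alkyne. Partner A is `[CH2:8]=[N+:3]1CCC(=O)[N-:9]1`, which bears N3, C8 and N9, and partner B is `[CH:6]#[C:2]CCC(=O)OC`, which bears C2 and C6.

Reading partner A: C8 is a methylene carbon doubly bonded to N3, which carries the formal positive charge. N9 carries the formal negative charge and sits next to the ring carbonyl. Reading partner B: C6 is the terminal alkyne carbon with its hydrogen, and C2 carries the chain, two methylene groups and then the methyl ester. Two bonds form, C8-C2 and N9-C6, and a new ring closes onto the existing one. C8-N3 drops to a single bond. The triple bond C2-C6 is drawn double in the product.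

The forecaster thought the ester group sat too far from C2 and C6 to act on them, and it judged the alkyne to be essentially unactivated. The forecaster reasoned that the dipole's own polarisation would then govern bond formation. The forecaster reasoned that C8 would be the more reactive end of the dipole and that C2 would be the more polarisable alkyne carbon, so it expected C8-C2 to be the shorter of the two forming bonds at the transition state. The forecaster judged the step to be strongly exothermic, so it expected an early transition state with both forming bonds still long. The forecaster inferred a barrier height from that unactivated alkyne.

Now the calculation, with the geometry to begin with. Along the path the bonds change in one stage. The saddle point on this path has a single imaginary frequency of 409i cm-1. C8-C2 makes up 68% of the stretching of the two forming bonds in the imaginary mode, and N9-C6 makes up 32% of the stretching of the two forming bonds in the imaginary mode.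

The optimised saddle point has C8-C2 at 2.23 Å at the transition state. The forecast of 2.25 Å for C8-C2 came out 0.02 Å too long, which counts as a hit. The second forming bond comes with N9-C6 at 2.19 Å. The forecast of 2.35 Å for N9-C6 came out 0.16 Å too long. For scale, the product carries C8-C2 at 1.52 Å at the product end of the path and N9-C6 at 1.39 Å.

Next, how far the bonds have come. By bond order is meant the Wiberg bond order in the IAO basis, by charge the IAO charge, at B3LYP-D3(BJ)/def2-SVP. The bond order of C8-C2 at the transition state, 0.33, and that of N9-C6, 0.29, are about the same. The two drawn multiple bonds stand with a bond order of 1.40 for C8-N3 at the transition state and a bond order of 2.49 for C2-C6. Between the partners, partner A has given up 0.03 e of charge at the transition state, and partner B has taken up 0.03 e of charge at the transition state. In terms of progress, C8-C2 stands at 32% of its change in bond order at the transition state, and N9-C6 stands at 27% of its change in bond order. The two forming bonds have made 29% of their change in bond order on average. The blind forecast that the transition state would be early holds: the saddle point is early.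

Now the energies. Unless something else is named, an energy here is an electronic energy at ωB97M-V/def2-TZVP on geometries from B3LYP-D3(BJ)/def2-SVP in the gas phase and a barrier is counted from the complex of the two partners. Across the whole step the calculation gives a reaction energy of -49.9 kcal/mol at ωB97M-V/def2-TZVP//B3LYP-D3(BJ)/def2-SVP in the gas phase, in electronic energy, between the minima at the two ends of the path. Reaching the saddle point, partner A takes 11.7 kcal/mol of electronic energy to distort partner A into its transition-state shape at B3LYP-D3(BJ)/def2-SVP in the gas phase. Partner B takes 12.7 kcal/mol of electronic energy to distort partner B into its transition-state shape at B3LYP-D3(BJ)/def2-SVP in the gas phase. Set against those two costs is an electronic interaction energy of -20.3 kcal/mol between the two distorted partners at the transition state at B3LYP-D3(BJ)/def2-SVP in the gas phase. The calculation also has a 4.2 kcal/mol barrier at B3LYP-D3(BJ)/def2-SVP in the gas phase, in electronic energy, above the separated molecules. The main climb comes out as a 19.3 kcal/mol barrier at ωB97M-V/def2-TZVP//B3LYP-D3(BJ)/def2-SVP in the gas phase, in electronic energy, above the complex of the two partners. The blind forecast of 17.0 kcal/mol for the barrier in electronic energy above the complex of the two partners at ωB97M-V/def2-TZVP//B3LYP-D3(BJ)/def2-SVP in the gas phase came out 2.3 kcal/mol too low.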